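In `CO[CH2:5][NH2:6].O=[C:8]=[NH:2]>>[H]/[N:6]=[CH:5]\OC.O=[CH:8][NH2:2]`, a methoxy group sits on the methylene carbon C5, next to the amino nitrogen N6, and the central carbon C8 of the other molecule carries an oxygen as well as N2, which has one hydrogen. The class of this step gathers steps that start from two molecules, drawn from a public data set and recomputed alike, in each of which, as here, a carbon-hydrogen bond forms, a hydrogen-nitrogen bond forms, a carbon-hydrogen bond breaks, a hydrogen-nitrogen bond breaks, a carbon-nitrogen single bond becomes a double bond and a carbon-nitrogen double bond becomes a single bond. For the class it counts which bonds change and which of them share an atom, nothing else in the molecules; no member has more than 9 non-hydrogen atoms. The amine `CO[CH2:5][NH2:6]` is methoxymethylamine, and `[NH:2]=[C:8]=O` is isocyanic acid. C5 carries H5 and one further hydrogen, and N6 carries H6 and one further hydrogen. Two hydrogens pass from the amine to isocyanic acid, each to a different atom. H5 travels from carbon to carbon: C5-H5 breaks and C8-H5 forms. H6 travels from nitrogen to nitrogen: N6-H6 breaks and N2-H6 forms. In the same step C5-N6 rises to a double bond and N2-C8 drops to a single bond. At the saddle point the reacting atoms C5, H5, C8, N2, H6 and N6 form a ring of six atoms. New in the products are the carbon-nitrogen double bond of methyl formimidate, `[H]/[N:6]=[CH:5]\OC`, where C5 bears one hydrogen and N6 bears one hydrogen, and the formyl hydrogen and amino group of formamide, `[NH2:2][CH:8]=O`, where C8 bears the former H5 and N2 bears two hydrogens. On geometries from B3LYP-D3(BJ)/def2-SVP throughout: electronic energies in the gas phase, with barriers from the separated molecules. 42.6 kcal/mol at M06-2X/def2-TZVP, 42.3 kcal/mol at ωB97M-V/def2-TZVP: this step's barrier moves by -0.3 kcal/mol between the two. Over 33 steps of the class, computed alike, that change has a median of +0.9 kcal/mol; its middle eight tenths run from -0.1 kcal/mol to +1.4 kcal/mol: this step lies under the lower end of that span. A median move of +0.9 kcal/mol is less than the scatter around it: the allowance counts for more than the median; take the barrier at M06-2X/def2-TZVP of a next step computed alike and add the median of its class; the barrier at ωB97M-V/def2-TZVP should lie within 1.0 kcal/mol of that: of the steps counted, eight of ten or more bear that out. On this step itself the barrier at M06-2X/def2-TZVP lies 0.3 kcal/mol from the one at ωB97M-V/def2-TZVP; the median added brings it to 43.5 kcal/mol, 1.2 kcal/mol away: outside the allowance; on this step the median added makes the miss larger, not smaller. This step belongs to the 33 steps counted.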